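`C[Si](C)(C)C[CH2:9][CH2:2][S@:7](C)=[O:3]`

H9-O3 has to form, and H9-C9 and C2-S7 have to break, in `C[Si](C)(C)C[CH2:9][CH2:2][S@:7](C)=[O:3]>>C[S:7][OH:3].C[Si](C)(C)C[CH:9]=[CH2:2]`: what are the molecules on each side, and where do those bonds sit?

As drawn, from left to right, this step is a sulfoxide syn elimination.

Start on the left with the one reactant, `C[S@:7](=[O:3])[CH2:2][CH2:9]C[Si](C)(C)C`. It is a sulfoxide: S7 carries a methyl group, a double bond to O3, and C2, and it is drawn as a stereocentre. C2 is a methylene carbon bonded to S7 and C9. C9 is a methylene carbon too, with H9 as one of its two hydrogens, and its other carbon neighbour is a methylene that bears the trimethylsilyl group.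

Two molecules stand on the right. One of them, `C[S:7][OH:3]`, is methanesulfenic acid: S7 stands between a methyl group and O3, the sulfur-oxygen bond is drawn single, and O3 ends in H9. Its sulfur is drawn with no stereocentre. The other, `[CH2:2]=[CH:9]C[Si](C)(C)C`, is allyltrimethylsilane: C2 is a terminal methylene, and C9 bears one hydrogen and the methylene with the silyl group. H9 passes from C9 to O3, and S7 leaves C2 with O3 still attached. C9-C2 rises to a double bond.

All energies are electronic energies in the gas phase; one set of geometries, optimised at B3LYP-D3(BJ)/def2-SVP, serves both levels; a reaction energy is the difference between the separate, relaxed molecules of the two sides. From B3LYP/def2-SVP to B3LYP-D3(BJ)/def2-SVP this step's reaction energy goes from 2.5 kcal/mol to 10.9 kcal/mol; that is a shift of +8.4 kcal/mol. Within the class, over 87 counted steps, the shift has its median at +7.5 kcal/mol; +6.2 kcal/mol to +11.4 kcal/mol holds eight of ten; this step is among those counted and lies inside that span. As to a further step of the class, add 7.5 kcal/mol to the value at B3LYP/def2-SVP, and the result estimates that step's reaction energy at B3LYP-D3(BJ)/def2-SVP, give or take 3.9 kcal/mol (how far that span reaches from its median); the margin is on the shift between the two levels alone, not on how accurate either level is. On this step: 2.5 kcal/mol plus 7.5 kcal/mol gives 10.0 kcal/mol; the calculation at B3LYP-D3(BJ)/def2-SVP has 10.9 kcal/mol; the two values lie 0.9 kcal/mol apart, inside the margin.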